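Take this step, `C[C:8](O[NH:4][C:3]#N)=[O:7]>>C[C@:8]1([O:7][C:3]#N)O[NH:4]1`, and read its groups off the drawing before anything else. By its class are meant the steps of two public data sets, computed anew, that share its pattern of bonds formed, broken and changed in order between the same elements.

What do you see on the reacting atoms? C8 is the carbonyl carbon of an acetyl group: it carries a methyl group, a double bond to O7, and a single bond to an oxygen that bears no label. That oxygen links C8 to N4. N4 carries one hydrogen, that same oxygen, and C3. And C3? It is the carbon of a cyano group, triple-bonded to a nitrogen that also bears no label. So the reactant `CC(=O)ONC#N` is one open chain, with a nitrogen-oxygen bond inside it and neither a ring nor a formal charge anywhere. The product has the same atoms, so one molecule turns into one molecule.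

Which bonds have to change? Start at the cyano group: N4-C3 breaks, and C3-O7 forms, which puts the cyano group on O7. N4-C8 forms, a new bond between the nitrogen and the acetyl carbon. C8-O7 drops to a single bond. The unlabelled oxygen keeps both its bonds, to C8 and to N4, on each side of the arrow, and the triple bond at C3 stays as drawn. How many atoms take part in this reorganisation? Four: N4, C3, O7 and C8. At the saddle point these reacting atoms form a ring of four atoms.

What is new in the product `C[C@@:8]1([O:7][C:3]#N)[NH:4]O1`? A three-membered ring made of C8, N4 and the unlabelled oxygen. C8 now bears four different groups, namely the methyl group, O7, N4 and the ring oxygen, and N4 keeps its hydrogen.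

Geometries from B3LYP-D3(BJ)/def2-SVP; on them electronic energies in the gas phase, barriers from the minimum at the reactant end of the path. At M06-2X/def2-TZVP this step's barrier is 78.4 kcal/mol, at ωB97M-V/def2-TZVP 78.0 kcal/mol: a move by -0.4 kcal/mol. Of its class 96 steps are computed alike: for them that move has a median of -0.6 kcal/mol, and eight of ten lie between -2.4 kcal/mol and +0.5 kcal/mol: this step lies inside that span. What to allow for on a next step of this class computed alike: 1.8 kcal/mol around the barrier at M06-2X/def2-TZVP with the class's median added, as in eight of ten or more of these steps. On this step itself 78.4 kcal/mol with the median added gives 77.8 kcal/mol, 0.2 kcal/mol from the 78.0 kcal/mol at ωB97M-V/def2-TZVP: within that allowance; taken as it is, the barrier at M06-2X/def2-TZVP misses that at ωB97M-V/def2-TZVP by 0.4 kcal/mol; this step is itself among the 96 steps counted.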